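Before trusting any number, look at what is drawn: `C[Si](C)(C)C[C@@H:3]1[CH:2]=[CH:1][CH2:7][O:5][C:8]1=O`. The ring has six atoms: C3, C2, C1, C7, O5 and C8. The trimethylsilylmethyl group sits on C3, and C3 is bonded to the carbonyl carbon C8. O5 links C8 to the methylene carbon C7, and the ring's double bond lies between C1 and C2.

What must change? Two bonds break, C3-C8 and C7-O5, and the products are `O=[C:8]=[O:5]` and the diene `[CH2:7]=[CH:1]/[CH:2]=[CH:3]\C[Si](C)(C)C`. C3-C2 rises to a double bond, C1-C7 rises to a double bond, and O5-C8 rises to a double bond, while C2-C1 drops to a single bond.

Two things have to be known: how high the saddle point lies, and how far that figure differs from level to level. A barrier means little until its level is named. The saddle point and the minima on both sides were optimised at B3LYP-D3(BJ)/def2-SVP, and every other level here is a single point on those structures. Unless something else is named, an energy here is an electronic energy at B3LYP-D3(BJ)/def2-SVP in the gas phase, and a barrier is counted from the reactant at its lowest located minimum.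

So how high is it? For the geometry's own level the calculation gives a barrier of 44.3 kcal/mol in electronic energy above the reactant at its lowest located minimum at B3LYP-D3(BJ)/def2-SVP in the gas phase. And the balance between the two sides? That stands as a reaction energy in electronic energy between the separate, relaxed molecules of the two sides at B3LYP-D3(BJ)/def2-SVP in the gas phase that comes to -0.6 kcal/mol.

What happens to these figures if only the basis set is exchanged? The step then has a barrier of 42.8 kcal/mol in electronic energy above the reactant at its lowest located minimum at B3LYP-D3(BJ)/6-31G(d)//B3LYP-D3(BJ)/def2-SVP in the gas phase. Its balance comes out as a reaction energy in electronic energy between the separate, relaxed molecules of the two sides at B3LYP-D3(BJ)/6-31G(d)//B3LYP-D3(BJ)/def2-SVP in the gas phase that comes to 0.5 kcal/mol. Going from B3LYP-D3(BJ)/def2-SVP to B3LYP-D3(BJ)/6-31G(d)//B3LYP-D3(BJ)/def2-SVP, in electronic energy in the gas phase, lowers the barrier, counted from the reactant at its lowest located minimum, by 1.5 kcal/mol.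

Now a second functional, and the same question: what does M06-2X/6-31G(d) say? The saddle point stands at a barrier of 52.9 kcal/mol in electronic energy above the reactant at its lowest located minimum at M06-2X/6-31G(d)//B3LYP-D3(BJ)/def2-SVP in the gas phase, and the two sides show a reaction energy in electronic energy between the separate, relaxed molecules of the two sides at M06-2X/6-31G(d)//B3LYP-D3(BJ)/def2-SVP in the gas phase that comes to 5.4 kcal/mol. Going from B3LYP-D3(BJ)/def2-SVP to M06-2X/6-31G(d)//B3LYP-D3(BJ)/def2-SVP, in electronic energy in the gas phase, raises the barrier, counted from the reactant at its lowest located minimum, by 8.6 kcal/mol.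

Does its other basis set give the same figure? Here the step has a barrier of 49.7 kcal/mol in electronic energy above the reactant at its lowest located minimum at M06-2X/6-311+G(d,p)//B3LYP-D3(BJ)/def2-SVP in the gas phase, alongside a reaction energy in electronic energy between the separate, relaxed molecules of the two sides at M06-2X/6-311+G(d,p)//B3LYP-D3(BJ)/def2-SVP in the gas phase that comes to -1.0 kcal/mol. Going from B3LYP-D3(BJ)/def2-SVP to M06-2X/6-311+G(d,p)//B3LYP-D3(BJ)/def2-SVP, in electronic energy in the gas phase, raises the barrier, counted from the reactant at its lowest located minimum, by 5.4 kcal/mol.

A third functional remains to be checked, with the same basis set to begin with. What does ωB97X-D/6-311+G(d,p) report? The step has a barrier of 46.7 kcal/mol in electronic energy above the reactant at its lowest located minimum at ωB97X-D/6-311+G(d,p)//B3LYP-D3(BJ)/def2-SVP in the gas phase, alongside a reaction energy in electronic energy between the separate, relaxed molecules of the two sides at ωB97X-D/6-311+G(d,p)//B3LYP-D3(BJ)/def2-SVP in the gas phase that comes to -3.3 kcal/mol. Going from B3LYP-D3(BJ)/def2-SVP to ωB97X-D/6-311+G(d,p)//B3LYP-D3(BJ)/def2-SVP, in electronic energy in the gas phase, raises the barrier, counted from the reactant at its lowest located minimum, by 2.4 kcal/mol.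

And the last basis set on the list of levels? There the saddle point stands at a barrier of 47.8 kcal/mol in electronic energy above the reactant at its lowest located minimum at ωB97X-D/def2-TZVP//B3LYP-D3(BJ)/def2-SVP in the gas phase, and the two sides show a reaction energy in electronic energy between the separate, relaxed molecules of the two sides at ωB97X-D/def2-TZVP//B3LYP-D3(BJ)/def2-SVP in the gas phase that comes to -4.2 kcal/mol. Going from B3LYP-D3(BJ)/def2-SVP to ωB97X-D/def2-TZVP//B3LYP-D3(BJ)/def2-SVP, in electronic energy in the gas phase, raises the barrier, counted from the reactant at its lowest located minimum, by 3.5 kcal/mol.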